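`CC(=O)[C:8](C)=[N+:4]=[N-:7].c1coc([C:9]#[CH:5])c1`

Five atoms make up the ring in which the bonds change: C8, N4, N7, C9 and C5. The reaction as drawn is `CC(=O)[C:8](C)=[N+:4]=[N-:7].c1coc([C:9]#[CH:5])c1>>CC(=O)[C@@:8]1(C)[N:4]=[N:7][C:9](c2ccco2)=[CH:5]1`.

As drawn, from left to right, this step is a 1,3-dipolar cycloaddition of a diazo compound to an alkyne.

On the left, C8 carries a methyl group and an acetyl group and is double-bonded to N4, the central nitrogen of the diazo unit, and N4 is double-bonded to the terminal N7. In the alkyne, C9 carries the furan ring and is triple-bonded to C5, the terminal carbon with its hydrogen. Two bonds form, C8-C5 and N7-C9, and they close the ring. C8-N4 is drawn double on the left and single on the right, so it drops to a single bond. C5-C9 is drawn triple on the left and double on the right. C8 ends up with four different groups on it: the methyl group, the acetyl group, N4 and C5.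

Bond orders will say how far each of these bonds has come. By bond order is meant the Wiberg bond order in the IAO basis, by charge the IAO charge. The path runs in one stage. Where does the transition state lie? 32% of the stretch of the path in which the bonds change lies before the transition state. At the transition state the two forming bonds stand, on average, at 27% of their change in bond order; under 40% counts as early and over 60% as late, so it is early; the per cent of the stretch measures something else, the place on the way. The shape there is s-trans: the non-reacting carbonyl group on C8 has its oxygen on the side of its bond to C8 away from the double bond C8-N4.

Energies come next. Unless something else is named, barriers are counted from the complex of the two partners and given in electronic energy, in the gas phase, at B3LYP-D3(BJ)/def2-SVP. The atoms to watch are C8 and C5 on one side of the ring and N7 and C9 on the other. What stands at that place on the path for C8-C5 and N7-C9? At 32% of the stretch of the path in which the bonds change, the electronic energy at B3LYP-D3(BJ)/def2-SVP in the gas phase is 17.7 kcal/mol above the complex of the two partners, with C8-C5 at 2.19 Å (bond order 0.31), N7-C9 at 2.32 Å (0.25).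

How high is the barrier? The calculation gives a barrier of 17.7 kcal/mol above the complex of the two partners, in electronic energy at B3LYP-D3(BJ)/def2-SVP in the gas phase. Beside it stands a barrier of 19.0 kcal/mol above the complex of the two partners, in electronic energy at ωB97M-V/def2-TZVP//B3LYP-D3(BJ)/def2-SVP in the gas phase.

What lengths and bond orders do C8-C5 and N7-C9 reach towards the close of the stretch? At 97% of the stretch of the path in which the bonds change, the electronic energy at B3LYP-D3(BJ)/def2-SVP in the gas phase is 30.9 kcal/mol below the complex of the two partners, with C8-C5 at 1.54 Å (bond order 0.98), N7-C9 at 1.59 Å (0.96). The point at 97% of that stretch is not the path's end: its energy stands 11.3 kcal/mol above the minimum at the product end of the path. The calculation finds a reaction energy that comes to -42.2 kcal/mol between the minima at the two ends of the path, in electronic energy at B3LYP-D3(BJ)/def2-SVP in the gas phase.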